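What happens to the three-nitrogen chain in `C/[N:1]=[N+:7](\C)[N-:5]c1ccccc1.FC(F)(F)[C:6]#[CH:4]>>C[N:1]1[N:7](C)[N:5](c2ccccc2)[C:6](C(F)(F)F)=[CH:4]1` when it meets the alkyne, and how high is the barrier of that step?

At the saddle point the reacting atoms form a ring of five atoms: N1, N7, N5, C6 and C4. Let us see where those atoms come from. Three of them lie in a row in `C/[N:1]=[N+:7](\C)[N-:5]c1ccccc1`. N1 carries a methyl group and is double-bonded to N7; N7 carries the second methyl group and a formal positive charge; N5 carries the phenyl group and a formal negative charge. N7 is the middle of the chain, and N1 and N5 are its two ends. The other two atoms come from `[CH:4]#[C:6]C(F)(F)F`, a molecule built around one triple bond, where C4 bears the hydrogen atom and C6 bears the trifluoromethyl group.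

Now read the product, `C[N:1]1[CH:4]=[C:6](C(F)(F)F)[N:5](c2ccccc2)[N:7]1C`. As drawn, N1 is bonded to C4 and N5 is bonded to C6. Each end of the chain has met one end of the triple bond, so chain and alkyne close up into a five-membered ring. Two new bonds form, both from nitrogen to carbon, and no bond breaks. The three nitrogen atoms stand side by side in the ring, each with three single bonds and no formal charge, and C4 and C6 complete the ring with a double bond between them. What remains to ask is what this ring closure costs.

Energies are electronic, at B3LYP-D3(BJ)/def2-SVP; the barrier is counted from the complex of the two partners; each number in a solvent rests on single points at the gas-phase geometries and is set against the gas phase; 0.5 kcal/mol or less counts as about the same. The calculation gives a barrier of 14.0 kcal/mol in the gas phase. In acetonitrile the conductor-like model lowers the barrier by 1.1 kcal/mol and SMD lowers it by 1.7 kcal/mol. The phenyl group stays on N5 and the trifluoromethyl group stays on C6 throughout the step. In toluene the conductor-like model lowers the barrier by 0.6 kcal/mol and SMD lowers it by 0.8 kcal/mol. The two methyl groups stay on N1 and N7. Acetonitrile and toluene leave the barrier about where the other does, 0.5 kcal/mol apart, both in the conductor-like model. The charges are IAO charges. The labelled atoms are the three chain nitrogens N1, N7 and N5 and the two alkyne carbons C4 and C6; at them N1-C4 and N5-C6 form, N1-N7 drops to a single bond and C4-C6 drops to a double bond. Signs aside, the labelled atoms bear 0.17 e less charge at the transition state than at the reactant end of the path. Take 100 steps computed alike whose labelled atoms bear over 0.10 e less charge, signs aside, at the transition state: acetonitrile in the conductor-like model lowers the barrier in 31 of them, leaves it about the same in 36 and raises it in 33; this step is among the 31 with the lower barrier; in SMD acetonitrile lowers this step's barrier.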